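`CCOC(=O)C[C:4][F:8].CC[SiH3:2]`

Two bonds have to be made in this step, C4-Si2 and C4-H2, and one has to be broken, Si2-H2: `CCOC(=O)C[C:4][F:8].CC[SiH3:2]>>CCOC(=O)C[C@@H:4]([F:8])[SiH2:2]CC`. As drawn, from left to right, this step is an insertion of a singlet carbene into the Si-H bond of a hydrosilane. On the left, C4 is a carbon with only two neighbours: F8 and the methylene carbon that links it to the ester group. The chain from C4 runs through that methylene carbon to the carbonyl carbon of the ester group, whose single-bonded oxygen carries an ethyl group. Si2 carries another ethyl group and three hydrogen atoms, and H2 is one of those three. In the reactants C4 and Si2 belong to two separate molecules; the new C4-Si2 bond joins them into one. On the right, C4 has four neighbours: F8, the same methylene carbon, Si2 and the former H2. Si2 now carries its ethyl group, two hydrogen atoms and C4. Both new bonds end at C4, and the bond that breaks joins the two atoms that C4 takes up. The product therefore has a silicon atom and a hydrogen atom on the carbon that began with two neighbours, and C4 is a stereocentre as drawn. The ester group and the ethyl groups are drawn alike on both sides.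

Energies and distances along the path come from the calculation. Here the level is B3LYP-D3(BJ)/def2-SVP in the gas phase, energies are told in electronic energy and a barrier is measured from the complex of the two partners, save where something else is named. The bond orders are of Wiberg's kind, in the IAO basis and the charges are IAO charges. The atoms to look at are C4, Si2 and H2, the three that share the bonds in question. 2% into the stretch of the path in which the bonds change, the electronic energy at B3LYP-D3(BJ)/def2-SVP in the gas phase stands at 0.6 kcal/mol above the complex of the two partners; C4-Si2 is 2.83 Å long (bond order 0.11), C4-H2 is 2.29 Å long (0.06), Si2-H2 is 1.50 Å long (0.88).

Where, along the stretch in which the bonds change, does the transition state lie? The transition state comes at 36% of the stretch of the path in which the bonds change. How much of their change in bond order have the three bonds made at that point? The three forming and breaking bonds have made 20% of their change in bond order at the transition state, on average: by that measure (under 40% early, over 60% late) it is early; where it lies on the way, in per cent of the stretch, is another measure. At H2, Si2-H2 and C4-H2 are about equally far along at the transition state. How high is the barrier that the path has to cross from the complex? The calculation gives a barrier of 1.3 kcal/mol in electronic energy above the complex of the two partners at B3LYP-D3(BJ)/def2-SVP in the gas phase. Beside it stands a barrier of 2.1 kcal/mol in electronic energy above the complex of the two partners at ωB97M-V/def2-TZVP//B3LYP-D3(BJ)/def2-SVP in the gas phase. The path runs in two stages through a single transition state, with no minimum between them.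

Beyond the transition state, the bonds to look at are again C4-Si2, C4-H2 and Si2-H2. 51% into the stretch of the path in which the bonds change, the electronic energy at B3LYP-D3(BJ)/def2-SVP in the gas phase stands at 0.7 kcal/mol above the complex of the two partners; C4-Si2 is 2.33 Å long (bond order 0.36), C4-H2 is 1.77 Å long (0.29), Si2-H2 is 1.55 Å long (0.65). The point at 51% of that stretch is not the path's end: its energy stands 80.9 kcal/mol above the minimum at the product end of the path. The calculation finds a -80.2 kcal/mol reaction energy in electronic energy between the minima at the two ends of the path at B3LYP-D3(BJ)/def2-SVP in the gas phase.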